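A: We start at the reactant end of the path, with the bicyclic adduct intact, and here is the step as drawn: `COC(=O)[C:7]1=[CH:6][C@H:8]2C[C@@](C)(OC)[C@@H:9]1[O:3][C:1]2=O>>COC(=O)[C:7]1=[CH:9][C@](C)(OC)C[CH:8]=[CH:6]1.O=[C:1]=[O:3]`.

B: As drawn, from left to right, this step is a retro-Diels-Alder loss of carbon dioxide from the bicyclic adduct of a 2-pyrone and an alkene.

A: Read the reactant atom by atom. C7 carries the ester group and holds a double bond to C6. C6 is bonded to C8, and C7 is bonded to C9.

B: Now the rest of the skeleton.

A: C8 is bonded to a methylene group, and that group to a quaternary carbon bearing a methyl and a methoxy group. That carbon is bonded to C9. The carbon ring has six members. A bridge joins C8 to C9 through the carbonyl carbon C1 and the ring oxygen O3.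

B: Name the bonds that have to go.

A: Two bonds break, C8-C1 and C9-O3. C1 and O3 leave with the carbonyl oxygen as carbon dioxide, and O3-C1 rises to a double bond.

B: The carbon ring has to change as well.

A: Yes. C8-C6 rises to a double bond, C7-C9 rises to a double bond, and C6-C7 drops to a single bond. The ester group stays on C7. The methyl and methoxy groups stay on their carbon, and the methylene group stays between that carbon and C8.

B: Settle the conventions for the numbers.

A: Here, barriers are counted from the minimum at the reactant end of the path; unless something else is named they are given in electronic energy, in the gas phase, at B3LYP-D3(BJ)/def2-SVP. Bond orders are Wiberg bond orders in the IAO basis.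

B: Give me C8-C1 and C9-O3 at the opening of the stretch in which the bonds change.

A: 2% into the stretch of the path in which the bonds change, the electronic energy at B3LYP-D3(BJ)/def2-SVP in the gas phase stands at 11.3 kcal/mol above the minimum at the reactant end of the path; C8-C1 is 1.53 Å long (bond order 0.91), C9-O3 is 1.61 Å long (0.83).

B: Where does the transition state lie?

A: The transition state lies at 52% of the stretch of the path in which the bonds change.

B: Then give me C8-C1 and C9-O3 at that point.

A: 52% into the stretch of the path in which the bonds change, the electronic energy at B3LYP-D3(BJ)/def2-SVP in the gas phase stands at 34.3 kcal/mol above the minimum at the reactant end of the path; C8-C1 is 1.84 Å long (bond order 0.53), C9-O3 is 2.14 Å long (0.28). At 52% of that stretch the path is not yet at its end: the energy there lies 39.3 kcal/mol above the minimum at the product end of the path. The step has a reaction energy of -5.0 kcal/mol in electronic energy between the minima at the two ends of the path at B3LYP-D3(BJ)/def2-SVP in the gas phase.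

B: How high is the barrier?

A: The calculation gives a barrier in electronic energy above the minimum at the reactant end of the path at B3LYP-D3(BJ)/def2-SVP in the gas phase that comes to 34.3 kcal/mol. Next to it stands a barrier in electronic energy above the minimum at the reactant end of the path at ωB97M-V/def2-TZVP//B3LYP-D3(BJ)/def2-SVP in the gas phase that comes to 40.5 kcal/mol.

B: How far have the two breaking bonds changed at the transition state?

A: The two breaking bonds have made 56% of their change in bond order at the transition state, on average: by that measure (under 40% early, over 60% late) it is central; where it lies on the way, in per cent of the stretch, is another measure. The path runs in one stage.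

B: Do C8-C1 and C9-O3 change together or one after the other?

A: Along the path C9-O3 changes before C8-C1.

B: At which points of the stretch is each of them half changed?

A: C9-O3 is half changed at 39% of the stretch of the path in which the bonds change, and C8-C1 is half changed at 55% of that stretch.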